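`Cl/[CH:4]=[CH:5]/[CH:2]=[CH2:1].O=C1C=C(Br)C(=O)[CH:6]=[CH:3]1`

Two carbon-carbon bonds have to be made here: C1-C3 forms and C4-C6 forms. Nothing is broken outright. In the drawn structures C1-C2 drops to a single bond, C5-C4 drops to a single bond, C3-C6 drops to a single bond, and C2-C5 rises to a double bond.

The diene is `[CH2:1]=[CH:2]/[CH:5]=[CH:4]/Cl`, with chlorine on C4 and a plain methylene end at C1. Its partner is the bromoquinone `O=C1[CH:3]=[CH:6]C(=O)C(Br)=C1`. That ring has two carbon-carbon double bonds, and the one that reacts, C3-C6, is the one with no bromine on it. The product `O=C1C(Br)=CC(=O)[C@@H:3]2[CH2:1][CH:2]=[CH:5][C@@H:4](Cl)[C@H:6]12` has a new six-membered carbocycle joined to the old one along C3-C6, and the chlorine now stands on a ring carbon next to the ring junction.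

At the saddle point the reacting atoms form a ring of six atoms, and the arrangement is exo. The geometry was found at B3LYP-D3(BJ)/def2-SVP in the gas phase; the other levels are single points on the structures optimised there.

As somebody who wants to use a computed barrier, I have two plain questions. How high is the climb to this saddle point? And how does the answer depend on the level that is named beside it?

A word on conventions comes in at this point: what follows is electronic energy at B3LYP-D3(BJ)/def2-SVP in the gas phase wherever nothing else is named, with each barrier counted from the separated molecules.

I take the shifts one level at a time, starting with the other basis set for the same method. Set against B3LYP-D3(BJ)/def2-SVP, B3LYP-D3(BJ)/6-31G(d)//B3LYP-D3(BJ)/def2-SVP moves the barrier, counted from the separated molecules, by 0.2 kcal/mol, which counts as about the same, both in electronic energy in the gas phase. Next comes a different method with a triple-zeta basis set. Set against B3LYP-D3(BJ)/def2-SVP, PBE0-D3(BJ)/def2-TZVP//B3LYP-D3(BJ)/def2-SVP raises the barrier, counted from the separated molecules, by 1.1 kcal/mol, both in electronic energy in the gas phase. The remaining level is another method again. Set against B3LYP-D3(BJ)/def2-SVP, ωB97M-V/def2-TZVP//B3LYP-D3(BJ)/def2-SVP raises the barrier, counted from the separated molecules, by 7.4 kcal/mol, both in electronic energy in the gas phase.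

Now the barriers themselves, in that order of levels. For this exo approach of chlorodiene and bromoquinone, the barrier in electronic energy above the separated molecules in the gas phase, always with the saddle point and the minima on both sides as optimised at B3LYP-D3(BJ)/def2-SVP, comes to 9.5 kcal/mol at B3LYP-D3(BJ)/def2-SVP, 9.7 kcal/mol at B3LYP-D3(BJ)/6-31G(d), 10.6 kcal/mol at PBE0-D3(BJ)/def2-TZVP and 16.9 kcal/mol at ωB97M-V/def2-TZVP.

What is released once both new bonds are in place? At the geometry's own level the step has a reaction energy of -43.7 kcal/mol in electronic energy between the separate, relaxed molecules of the two sides at B3LYP-D3(BJ)/def2-SVP in the gas phase. With the other basis set the calculation finds a reaction energy of -43.0 kcal/mol in electronic energy between the separate, relaxed molecules of the two sides at B3LYP-D3(BJ)/6-31G(d)//B3LYP-D3(BJ)/def2-SVP in the gas phase. The third level yields a reaction energy of -46.4 kcal/mol in electronic energy between the separate, relaxed molecules of the two sides at PBE0-D3(BJ)/def2-TZVP//B3LYP-D3(BJ)/def2-SVP in the gas phase. The fourth level comes out with a reaction energy of -45.3 kcal/mol in electronic energy between the separate, relaxed molecules of the two sides at ωB97M-V/def2-TZVP//B3LYP-D3(BJ)/def2-SVP in the gas phase.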